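Take `C[c:8]1[n:7][n:6][n:4](-c2ccc(-c3ccco3)cc2)[n:9]1>>C[C:8]#[N+:9][N-:4]c1ccc(-c2ccco2)cc1.[N:7]#[N:6]` and ask which bonds have to be made and broken: C8-N7 and N4-N6 break, while every pair of atoms bonded on the right was already bonded on the left. As drawn, from left to right, this step is a loss of dinitrogen from a 2,5-disubstituted tetrazole to a nitrile imine.

What are you looking at on the left? A five-membered ring of one carbon and four nitrogens, which you walk round as C8, N7, N6, N4, N9 and back to C8. What sits on the reacting atoms? C8 bears a methyl group. N4 bears a benzene ring, and that benzene ring carries, at the para position, a furan ring joined through the carbon next to the furan oxygen. N6, N7 and N9 carry no substituent. Notice where the two substituents stand: C8 and N4 are separated by N9 on one side of the ring, and by N7 and N6 on the other.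

Now cut the ring at the two bonds from the start. Which fragments do you get? One is N7 and N6, with nothing else attached: N6-N7 is the triple bond of free dinitrogen. The other is an open chain that keeps the methyl group, C8, N9, N4 and the aryl group. What is new in it? C8-N9 is drawn as a triple bond, N9 bears a formal positive charge, and N4, still holding the aryl group, bears a formal negative charge. The benzene and furan rings stand on the right as they stand on the left.

Barriers from the minimum at the reactant end of the path, in electronic energy, in the gas phase, on geometries optimised at B3LYP-D3(BJ)/def2-SVP. At B3LYP-D3(BJ)/def2-SVP this step's barrier is 39.0 kcal/mol, at ωB97M-V/def2-TZVP 46.9 kcal/mol: a move by +7.9 kcal/mol. In its class, 55 steps computed alike, the same change comes to +7.6 kcal/mol in the median and to between +7.3 kcal/mol and +7.9 kcal/mol in eight of ten: this step lies at the upper edge of that span. What to allow for on a next step of this class computed alike: 0.3 kcal/mol around the barrier at B3LYP-D3(BJ)/def2-SVP with the class's median added, as in eight of ten or more of these steps. For this step the sum is 46.6 kcal/mol and the barrier at ωB97M-V/def2-TZVP 46.9 kcal/mol: 0.3 kcal/mol apart, within the allowance; with nothing added the two barriers lie 7.9 kcal/mol apart; this step is itself among the 55 steps counted.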